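In `CC#CC` each carbon of the triple bond carries a methyl group, and in `OSc1ccccc1F` the sulfur carries a fluorophenyl ring and a hydroxyl group. With its atoms labelled, the reaction is `C[C:1]#[C:4]C.Fc1ccccc1[S:8][OH:6]>>C/[CH:1]=[C:4](\C)[S@@:8](c1ccccc1F)=[O:6]`. The step drawn here, read from left to right, is a syn addition of a sulfenic acid to an alkyne over five centres, giving the vinyl sulfoxide. The alkyne carbons are C1 and C4, and neither bears a hydrogen. S8 is bonded to a ring carbon and to O6, and O6 bears H6. The fluorine stands on the ring carbon next to the one bonded to S8. H6 passes from O6 to C1: the O6-H6 bond breaks and the C1-H6 bond forms. A new bond, C4-S8, joins the alkyne to sulfur. C1-C4, a triple bond in the alkyne, is a double bond in the product. The sulfur-oxygen bond, single in the acid, is drawn double in the product. On the C1-C4 double bond, H6 and S8 stand on the same side, with the two methyl groups on the other. S8 in the product is a stereocentre, bonded to C4, O6 and the ring carbon, and is drawn as one configuration. The barriers told here are electronic energies, all at B3LYP-D3(BJ)/def2-SVP; nothing was optimised in a solvent model: the gas-phase geometries are kept, and the energy in such a model is computed on them as they are; barriers are heights above the separated molecules. This step's barrier is 9.5 kcal/mol in the gas phase and 11.4 kcal/mol in a conductor-like polarizable continuum model of toluene; that makes a shift of +1.9 kcal/mol. In the class as counted, 338 steps, the shifts centre on a median of +1.8 kcal/mol, with eight of ten inside +1.4 kcal/mol to +2.1 kcal/mol; this step belongs to those counted and lies within that span. If a further step of this class is in question, the class's rule gives that step's barrier in the conductor-like model of toluene as the one in the gas phase plus 1.8 kcal/mol, in most cases within 0.4 kcal/mol, the farthest that the span runs from its median; the margin is on the shift alone, not on how true the continuum model is. With this step's own numbers the rule reads 9.5 kcal/mol plus 1.8 kcal/mol, or 11.3 kcal/mol, beside 11.4 kcal/mol computed in the conductor-like model of toluene, a distance of 0.1 kcal/mol, inside the margin; with nothing added the gap would be 1.9 kcal/mol.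

How often such an estimate holds was counted on some computed cases of the class; for further cases it may hold less often.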